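How do I read this step, from the drawn molecules through to its barrier?

Start with the ring of atoms in which the bonds change: in `O=[S@:9](c1ccc(Cl)cc1)[O:2][CH2:4][C:7]#[CH:5]>>O=[S@@:9](c1ccc(Cl)cc1)([CH:5]=[C:7]=[CH2:4])=[O:2]`, the reacting atoms S9, O2, C4, C7 and C5 form a ring of five atoms at the saddle point. The step drawn here, read from left to right, is a [2,3] rearrangement of a propargyl sulfinate to an allenyl sulfone.

Now take the reactant along its chain. S9 carries an oxo oxygen, a para-chlorophenyl ring and a single bond to O2. O2 links S9 to C4, a methylene carbon with two hydrogens. C4 is singly bonded to C7, and C7 is joined by a triple bond to C5, the terminal alkyne carbon, which bears one hydrogen. S9 and C5 share no bond in the reactant, and that is the bond to make: C5-S9 forms. At the other end of the chain, C4-O2 breaks, which leaves the three-carbon unit attached to sulfur through C5 alone. Drawn orders change as well: C5-C7 drops to a double bond, C7-C4 rises to a double bond, and O2-S9 rises to a double bond. In the product, S9 bears two oxo oxygens, the aryl ring and C5; C7 is the middle carbon of an allene, and C4 is a terminal methylene end.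

In this class one molecule passes through the saddle point; level, geometries and harmonic frequencies: B3LYP-D3(BJ)/def2-SVP; an ideal gas, 298.15 K, 1 atm; barriers count from the reactant at its lowest located minimum. To reach a free energy of activation the electronic barrier is corrected for zero-point energy, for thermal enthalpy and, through minus the temperature times its change, for entropy. In electronic energy the barrier is 32.5 kcal/mol, in free energy 34.5 kcal/mol: this step's correction comes to +2.0 kcal/mol. 30 steps of the class are counted: their median correction is +1.6 kcal/mol, and four of five run from 0.0 kcal/mol to +2.3 kcal/mol; this step's correction lies inside that range. An estimate for a further step of the class: its electronic barrier and 1.6 kcal/mol on top, give or take 1.6 kcal/mol; at least four counted steps in five bear that out. Applied here the rule yields 34.1 kcal/mol, the calculation 34.5 kcal/mol; that leaves 0.4 kcal/mol, which is inside the margin.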